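`C/[C:7](N)=[N:1]/[CH:6]=[C:5](\C)O`

The bonds to make and unmake lie among four atoms, C5, C6, C7 and N1, in this reaction: `C/[C:7](N)=[N:1]/[CH:6]=[C:5](\C)O>>C[C:7]1(N)[N:1]=[CH:6][C:5]1(C)O`. This step is classed by the bonds that change in it: a carbon-carbon bond forms, a carbon-nitrogen single bond becomes a double bond, a carbon-carbon double bond becomes a single bond and a carbon-nitrogen double bond becomes a single bond; the other members are steps that start from one molecule, taken from a public data set and computed anew, that share this pattern. For the class it counts which bonds change and which of them share an atom, nothing else in the molecule; no member has more than 10 non-hydrogen atoms.

The reactant is an open chain. At one end stands C7, which carries a methyl group and an amino group and has its double bond to N1. N1 bears no hydrogen and has a single bond across to C6. C6 carries one hydrogen and has its double bond to C5. At the other end stands C5, with a methyl group and a hydroxyl group; this end of the chain is an enol. C5 and C7 have no bond between them in the reactant, and that is the bond to be made: C5-C7 forms and joins the two ends of the chain. Along the chain, C5-C6 drops to a single bond, C6-N1 rises to a double bond and C7-N1 drops to a single bond. At the saddle point the reacting atoms form a ring of four atoms. The product holds a new four-membered ring whose one double bond joins C6 to N1. C7 now bears its methyl and amino groups on four single bonds, and C5, its neighbour in the ring, bears its methyl and hydroxyl groups the same way.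

Gas phase, electronic energies, barriers from the minimum at the reactant end of the path; the geometries come from B3LYP-D3(BJ)/def2-SVP. This step's barrier is 52.1 kcal/mol at B3LYP-D3(BJ)/def2-SVP and 51.2 kcal/mol at ωB97M-V/def2-TZVP: it moves by -0.9 kcal/mol. That move has a median of -0.8 kcal/mol in its class (289 steps computed alike) and runs from -3.4 kcal/mol to +0.7 kcal/mol in eight of ten: this step lies inside that span. The class's median move, -0.8 kcal/mol, is smaller than the allowance, so it is the allowance that counts; for a next step computed alike expect the barrier at ωB97M-V/def2-TZVP within 2.6 kcal/mol of its barrier at B3LYP-D3(BJ)/def2-SVP plus the class's median: of the steps counted, eight of ten or more bear that out. This step's own two misses: 0.9 kcal/mol with nothing added, 0.1 kcal/mol with the median added (51.3 kcal/mol against 51.2 kcal/mol); the second is within the allowance. This step is one of the 289 steps counted.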